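`CN(C)[C:1]([O:8][CH2:2][C:5](C1CC1)=[CH2:6])=[S:9]`

Let us stand at the board and begin with the ring of six atoms in which the bonds change: S9, C1, O8, C2, C5 and C6. The step as drawn is `CN(C)[C:1]([O:8][CH2:2][C:5](C1CC1)=[CH2:6])=[S:9]>>CN(C)[C:1](=[O:8])[S:9][CH2:6][C:5](C1CC1)=[CH2:2]`. S9 is the sulfur of the thiocarbonyl group, C6 is the terminal methylene carbon of the alkene, and C5 carries the cyclopropyl ring. Comparing the two sides, we see that S9-C6 forms and O8-C2 breaks. C1-O8 rises to a double bond and S9-C1 drops to a single bond. C2-C5 rises to a double bond and C5-C6 drops to a single bond. The step drawn here, read from left to right, is a concerted [3,3] rearrangement of an O-allylic thiono compound to the S-allylic thiolo compound. In the calculation, the six ring atoms lie as a chair at the saddle point.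

How high is that saddle point? And when we say "the barrier", which number do we mean? What happens to it as we pass from bare electronic energy to zero-point energy, enthalpy and free energy? What do the treatment of the low modes and the standard state do to it?

We need a convention on the board before any number. What follows is electronic energy at ωB97M-V/def2-TZVP on geometries from B3LYP-D3(BJ)/def2-SVP in the gas phase wherever nothing else is named, with each barrier counted from the reactant at its lowest located minimum. Our starting number is a barrier in electronic energy above the reactant at its lowest located minimum at ωB97M-V/def2-TZVP//B3LYP-D3(BJ)/def2-SVP in the gas phase that comes to 33.0 kcal/mol. Zero-point energy comes next, and with it we write a barrier in electronic energy with zero-point energy above the reactant at its lowest located minimum at ωB97M-V/def2-TZVP//B3LYP-D3(BJ)/def2-SVP in the gas phase that comes to 31.4 kcal/mol. Enthalpy is the next kind, and here we have a barrier in enthalpy above the reactant at its lowest located minimum at ωB97M-V/def2-TZVP//B3LYP-D3(BJ)/def2-SVP in the gas phase that comes to 31.1 kcal/mol.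

The next kind is the one that enters the rate constant of the step: the reversible work, at fixed temperature and pressure, of carrying a mole of reactant up to the saddle point. Our first entry for it is a barrier in free energy (harmonic, 1 atm) above the reactant at its lowest located minimum at ωB97M-V/def2-TZVP//B3LYP-D3(BJ)/def2-SVP in the gas phase that comes to 32.6 kcal/mol. The low modes deserve their own line on the board, and taking them up gives us a barrier in free energy (low modes after Grimme, 1 atm) above the reactant at its lowest located minimum at ωB97M-V/def2-TZVP//B3LYP-D3(BJ)/def2-SVP in the gas phase that comes to 31.9 kcal/mol. The standard state is the last thing we vary. Switching it, we write a barrier in free energy (harmonic, 1 M) above the reactant at its lowest located minimum at ωB97M-V/def2-TZVP//B3LYP-D3(BJ)/def2-SVP in the gas phase that comes to 32.6 kcal/mol. Keeping that state and returning to the low modes, we write a barrier in free energy (low modes after Grimme, 1 M) above the reactant at its lowest located minimum at ωB97M-V/def2-TZVP//B3LYP-D3(BJ)/def2-SVP in the gas phase that comes to 31.9 kcal/mol.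

Where does the step lead? The path has a -4.9 kcal/mol reaction energy in electronic energy between the minima at the two ends of the path at B3LYP-D3(BJ)/def2-SVP in the gas phase. It also has a -5.5 kcal/mol reaction energy in electronic energy between the minima at the two ends of the path at ωB97M-V/def2-TZVP//B3LYP-D3(BJ)/def2-SVP in the gas phase.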